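Student: Which bonds have to be made and broken in `[BH3-:9][NH3+:7].C1CC1[N:3]=[CH2:5]>>[BH2:9][NH2:7].C1CC1[NH:3][CH3:5]`?

Tutor: H7-N3 and H9-C5 have to be made, and H7-N7 and B9-H9 have to be broken. As drawn, from left to right, this step is a transfer of two hydrogens from an amine borane to an imine. On the left is ammonia borane, with B9 joined to N7, a formal negative charge on B9 and a formal positive charge on N7. Three hydrogens sit on each of these two atoms, H9 on B9 and H7 on N7. Its partner is the imine, where N3 is doubly bonded to C5, a methylene end with two hydrogens, and N3 also carries a cyclopropyl ring. On the right, one product is aminoborane, with no formal charges and two hydrogens each on B9 and N7. The other product is an amine. C5-N3 drops to a single bond, C5 is a methyl group that includes H9, and N3 bears the former H7, C5 and the cyclopropyl ring.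

Reaction energies are differences between the separate, relaxed molecules of the two sides; electronic energies in the gas phase are used throughout; only the level of the energy changes: the geometries are those of B3LYP-D3(BJ)/def2-SVP. For this step the calculation gives a reaction energy of -31.7 kcal/mol at M06-2X/def2-TZVP and of -30.8 kcal/mol at ωB97M-V/def2-TZVP; the shift is +0.9 kcal/mol. In this class, with 127 steps counted, the shift has a median of +1.2 kcal/mol, eight of ten from +0.8 kcal/mol to +1.6 kcal/mol; this step is among those counted and lies inside that span. With a further step of this class in hand, add 1.2 kcal/mol to the value at M06-2X/def2-TZVP, and the result estimates its reaction energy at ωB97M-V/def2-TZVP; the margin is 0.4 kcal/mol (how far the span above reaches from its median); it is the shift's spread that the margin measures: how near either level comes to the true value is another matter. Applied to this step, the rule turns -31.7 kcal/mol into -30.5 kcal/mol (plus 1.2 kcal/mol); the calculation at ωB97M-V/def2-TZVP has -30.8 kcal/mol; 0.3 kcal/mol apart, inside the margin.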